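Start with what the drawing of `CC(=O)[N-:8][N+:2](C)=[CH2:4]` settles. C4 is a methylene end on N2, N2 also bears a methyl group, and N8 next to it bears an acetyl group. The formal charges stand on N2, plus, and on N8, minus. The partner `Cl[C:5]#[CH:7]` has two alkyne carbons that are not alike: C5 bears the chlorine and C7 bears a hydrogen. What has to be known, then, is which alkyne carbon meets which end of the chain of C4, N2 and N8.

Two answers are possible, and each has a name. The substituted carbon at carbon path is `CC(=O)[N-:8][N+:2](C)=[CH2:4].Cl[C:5]#[CH:7]>>CC(=O)[N:8]1[N:2](C)[CH2:4][C:5](Cl)=[CH:7]1`. Here C4-C5 forms and N8-C7 forms. The substituted carbon at nitrogen path is `CC(=O)[N-:8][N+:2](C)=[CH2:4].Cl[C:5]#[CH:7]>>CC(=O)[N:8]1[N:2](C)[CH2:4][CH:7]=[C:5]1Cl`. Here C4-C7 forms and N8-C5 forms. In both paths C4-N2 drops to a single bond, and the triple bond of the alkyne is drawn as a double bond in each product. Either product, as drawn, holds a five-membered ring. On the substituted carbon at carbon path the chlorine-bearing C5 ends up bonded to C4; on the substituted carbon at nitrogen path it ends up bonded to N8.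

Can the structures alone choose between the two? A blind forecast was made from them. The forecaster reasoned that the lone pair of N8 would be delocalized into the acetyl group, and it reasoned that C4 should lead the attack. The forecaster mistakenly thought that donation from the chlorine lone pairs should make C7 the electrophilic carbon; such donation in fact makes C7 more electron-rich. The forecaster judged that C4 should bond to C7 and that N8 should then close onto C5. The forecaster expected that the substituted carbon at nitrogen path would have the lower barrier, and it expected that a definite gap would separate the two.

Energies are given in electronic energy at ωB97M-V/def2-TZVP//B3LYP-D3(BJ)/def2-SVP in the gas phase, unless something else is named, and a barrier is counted from the separated molecules. On the ranking of the two paths, the blind forecast that the substituted carbon at nitrogen path would have the lower barrier does not hold: the barrier in electronic energy above the separated molecules at ωB97M-V/def2-TZVP//B3LYP-D3(BJ)/def2-SVP in the gas phase on the substituted carbon at nitrogen path, 13.2 kcal/mol, is higher than that on the substituted carbon at carbon path, 10.9 kcal/mol. The blind forecast of 1.5 kcal/mol for the gap by which the substituted carbon at nitrogen path would lie below the other, both barriers taken in electronic energy above the separated molecules at ωB97M-V/def2-TZVP//B3LYP-D3(BJ)/def2-SVP in the gas phase, came out 3.8 kcal/mol too large.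

What has to be known next is how each transition state is built, and for that a yardstick must be fixed: by bond order is meant the Wiberg bond order in the IAO basis, by charge the IAO charge, at B3LYP-D3(BJ)/def2-SVP. How far have the two new bonds come? Take the substituted carbon at carbon path. C4-C5 has made 30% of its change in bond order at the transition state of the substituted carbon at carbon path, and N8-C7 has made 18% of its change in bond order. The other path has its own pair of figures: C4-C7 has made 27% of its change in bond order at the transition state of the substituted carbon at nitrogen path, and N8-C5 has made 19% of its change in bond order. Where do these saddle points stand along their paths? The transition state is early in both paths.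

With both transition states described, what is the verdict on the barriers? The substituted carbon at carbon path is favoured over the substituted carbon at nitrogen path, of the paths computed. The barrier in electronic energy above the separated molecules at ωB97M-V/def2-TZVP//B3LYP-D3(BJ)/def2-SVP in the gas phase of the substituted carbon at carbon path lies 2.3 kcal/mol below that of the substituted carbon at nitrogen path.

Where do the two transition states differ? The charges can be asked atom by atom. Take C4. The charge on C4 at the transition state of the substituted carbon at nitrogen path, -0.14 e, is more positive than that at the transition state of the substituted carbon at carbon path, -0.18 e. Next comes N8: the charge on N8 at the transition state of the substituted carbon at nitrogen path, -0.33 e, and that at the transition state of the substituted carbon at carbon path, -0.32 e, are about the same. How is charge spread over the two alkyne carbons? The substituted carbon at carbon path has -0.13 e on C5 at the transition state of the substituted carbon at carbon path and -0.22 e on C7. The substituted carbon at nitrogen path has -0.08 e on C5 at the transition state of the substituted carbon at nitrogen path and -0.28 e on C7.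

Do the two paths also part in their products? The reaction energy in electronic energy between the separate, relaxed molecules of the two sides at ωB97M-V/def2-TZVP//B3LYP-D3(BJ)/def2-SVP in the gas phase on the substituted carbon at nitrogen path, -62.7 kcal/mol, is higher than that on the substituted carbon at carbon path, -66.3 kcal/mol.

A sceptic's last question concerns the method: what do the same two barriers look like at the level used for the geometries? The barrier in electronic energy above the separated molecules at B3LYP-D3(BJ)/def2-SVP in the gas phase on the substituted carbon at nitrogen path, 7.9 kcal/mol, and that on the substituted carbon at carbon path, 6.9 kcal/mol, are about the same.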